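Student: Which bonds change when this pyrone meets this alkyne, and what sits at the atoms that react?

Tutor: Start from the drawing, `O=c1o[cH:8][c:3](-c2ccccc2)[cH:6][cH:5]1.CS[C:2]#[CH:9]>>CS[C:2]1=[CH:9][C@@H:5]2C(=O)O[C@H:8]1[C:3](c1ccccc1)=[CH:6]2`. The step drawn here, read from left to right, is a Diels-Alder reaction of a 2-pyrone with an alkyne.

In the pyrone, C5 and C8 are the two ring carbons that take new bonds, and each bears one hydrogen. C5 stands next to the carbonyl carbon of the ring, while C8 is joined to the ring oxygen. C3, the neighbour of C8, bears the phenyl group. C6, with a hydrogen of its own, links C3 to C5. In the alkyne, C2 bears the methylthio group through its sulfur atom, and C9 is the terminal carbon with one hydrogen.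

Two bonds form: C5-C9 and C8-C2. Within the pyrone ring, C5-C6 drops to a single bond, C3-C8 drops to a single bond, and C6-C3 rises to a double bond. C9-C2, a triple bond in the alkyne, is a double bond in the product.

The product is bicyclic. A six-membered carbocycle runs through C2, C9, C5, C6, C3 and C8, and the ester group bridges C5 and C8. C5 then carries C9, C6, the carbonyl carbon and its hydrogen, and C8 carries C2, C3, the ring oxygen and its hydrogen. Both are stereocentres, with their configurations fixed in the drawn product.

The geometries are those optimised in the gas phase, and a solvent model enters by single-point energies on them; all barriers rest on electronic energies from B3LYP-D3(BJ)/def2-SVP; every barrier is taken from the separated molecules. For this step a barrier of 14.7 kcal/mol in the gas phase stands beside one of 15.4 kcal/mol in a conductor-like polarizable continuum model of toluene: the change of medium shifts the barrier by +0.7 kcal/mol. Taking the 389 counted steps of the class together, this change of medium moves the barrier by +0.7 kcal/mol in the median; +0.3 kcal/mol to +1.2 kcal/mol covers eight of ten steps; this step is one of the counted; it lies within that span. As for a further step of this class, the class's rule gives that step's barrier in the conductor-like model of toluene as the one in the gas phase plus 0.7 kcal/mol; the margin on that is 0.5 kcal/mol (so far does the span reach from its median); that margin is on the change of medium alone; the margin of this class is larger than half of its median shift (0.5 kcal/mol against 0.7 kcal/mol): in eight of ten counted steps the barrier shifts the same way, by +0.3 kcal/mol at one end and +1.2 kcal/mol at the other. Put to this step, the rule gives 14.7 kcal/mol plus 0.7 kcal/mol, or 15.4 kcal/mol: to the tenth the barrier computed in the conductor-like model of toluene; had nothing been added, 0.7 kcal/mol would lie between the two.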